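Reading the groups straight off `C[C:5]1=[CH:1]C[CH:3]=[CH:7]1.N#C/[CH:9]=[CH:2]/Cl>>C[C:5]1=[CH:7][C@H:3]2C[C@@H:1]1[C@@H:2](Cl)[C@@H:9]2C#N`: chlorine sits on C2, a cyano group sits on C9, a methyl group sits on C5 next to C1, and a single methylene links C1 and C3. As drawn, from left to right, this step is a Diels-Alder reaction.

Left side, two molecules. The diene `C[C:5]1=[CH:1]C[CH:3]=[CH:7]1` is a five-membered carbon ring with its double bonds at C1-C5 and C7-C3, and a single bond C5-C7 between them. The dienophile `N#C/[CH:9]=[CH:2]/Cl` is an open-chain alkene with its double bond at C2-C9, one hydrogen on each of those carbons, and chlorine and cyano trans across it as drawn.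

Right side, one molecule: the bicyclic alkene `C[C:5]1=[CH:7][C@H:3]2C[C@@H:1]1[C@@H:2](Cl)[C@@H:9]2C#N`. Two bonds form, C1-C2 and C3-C9. C1-C5, C7-C3 and C2-C9 each drop to a single bond, and C5-C7 rises to a double bond. The six-membered ring of the product runs C1, C2, C9, C3, C7, C5, and the methylene bridges C1 and C3 across it. C1, C2, C3 and C9 are stereocentres in the drawn product, each with one hydrogen.

The comparison is of electronic energies in the gas phase; reaction energies are differences between the separate, relaxed molecules of the two sides; the two levels differ in how the energy is computed, not in the structures: the geometries are those of B3LYP-D3(BJ)/def2-SVP. For this step the calculation gives a reaction energy of -30.8 kcal/mol at M06-2X/def2-TZVP and of -34.2 kcal/mol at ωB97M-V/def2-TZVP: a shift of -3.4 kcal/mol. Over 4,069 counted steps of this class, the shift has its median at -2.7 kcal/mol; -4.1 kcal/mol to -1.8 kcal/mol holds eight of ten; this step, one of those counted, lies inside that span. As to a further step of the class, the class's rule gives that step's reaction energy at ωB97M-V/def2-TZVP as the one at M06-2X/def2-TZVP less 2.7 kcal/mol, allowing 1.4 kcal/mol (how far that span reaches from its median); that margin is on the change of level alone. Applied to this step, the rule turns -30.8 kcal/mol into -33.5 kcal/mol (less 2.7 kcal/mol), against -34.2 kcal/mol at ωB97M-V/def2-TZVP; the two values lie 0.7 kcal/mol apart, inside the margin.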